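How far along its path does the saddle point of this step lie, and where does that put it among steps of its own class?

Let us begin at the reactant end of the path, before any bond has started to change, and write the whole step out with its labels: `c1ccc(-c2ccc[c:7]([N:1]=[N+:3]=[N-:8])[n:9]2)cc1>>c1ccc(-c2ccc[c:7]3[n:1][n:3][n:8][n:9]23)cc1`.

The step drawn here, read from left to right, is an azide-tetrazole ring closure.

Take the reactant as drawn. It is a pyridine ring carrying two groups, and both stand on the carbons that flank the ring nitrogen. One of these carbons, C7, carries the azide group, a chain of three nitrogens. N1 is the chain atom bonded to C7, N3 is the middle atom with a formal positive charge, and N8 is the end atom with a formal negative charge. The ring nitrogen N9 is also bonded to C7, so C7 holds both the chain and the atom that the chain end will reach. The other carbon bonded to N9 carries an unsubstituted phenyl group, which places that group right next to one of the two atoms about to be joined. The remaining three ring carbons carry hydrogen.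

Now go to the other end of the path. The product has a five-membered ring fused to the six-membered ring of the former pyridine, and it carries no formal charges as drawn. The new ring runs through C7, N1, N3, N8 and N9, and it shares the atoms C7 and N9 with the old ring. The phenyl group stays on its carbon.

One bond forms in this step: N9-N8, which closes the ring. No bond breaks. Other bonds also belong to the change, and each joins the same two atoms at both ends of the path. C7-N1 is drawn as a single bond in the reactant and as a ring bond in the product. N1-N3 and N3-N8 are drawn as double bonds in the reactant and as ring bonds in the product, where the Kekulé form makes N1-N3 single and leaves N3-N8 double. At the product end, N8 is bonded to both N3 and N9, and C7 is bonded to both N1 and N9.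

Energies are electronic, at B3LYP-D3(BJ)/def2-SVP in the gas phase, counted from the minimum at the reactant end of the path; how far a bond has come means the share made of its change in Wiberg bond order between the path's two ends. The barrier comes to 20.6 kcal/mol, the reaction energy to +2.9 kcal/mol. The saddle point in numbers: N9-N8 1.97 Å (bond order 0.47). The 382 steps of its class, computed alike, have a median of 36% for how far the forming bond has come at the saddle point, and eight of ten lie between 23% and 39%; here it is 38%: this step lies at the upper edge of that span, within a point of its end. Of these steps the half with a reaction energy of +0.9 kcal/mol or under has its saddle points at a median of 25%, the other half at 38%: in this class the bonds have come less far at the saddle points of the steps with the lower reaction energies; this step is of the half with the higher reaction energies. Beside two other classes computed alike, from the most downhill on, each with its median reaction energy and the median of how far the bonds have come at its saddle points: a 1,3-dipolar cycloaddition of an azomethine ylide to an alkene, 258 steps: -43.0 kcal/mol, 27%; a transfer of two hydrogens from an amine borane to a carbonyl group, 97 steps: -15.3 kcal/mol, 38%; this step's class, 382 steps: +0.9 kcal/mol, 36%. On a next step of this step's class allow for 13 points to either side of the class's median: eight of ten or more of its steps lie within that; less far the lower that next step's reaction energy. With the geometries unchanged, a better level, ωB97M-V/def2-TZVP, gives this step a reaction energy of -3.1 kcal/mol. In electronic energy the step is therefore downhill, not uphill. At ωB97M-V/def2-TZVP the median reaction energy for this step's class would be about -5 kcal/mol in place of +0.9 kcal/mol, so over half of the steps counted for it are downhill, not uphill. At ωB97M-V/def2-TZVP the median reaction energy for the 1,3-dipolar cycloaddition of an azomethine ylide to an alkene would be about -52 kcal/mol in place of -43.0 kcal/mol.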